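As drawn, the reactant `C[C@@]1(C2CC2)C[C@:7]2(C)[N:1]=[N:6][C@H:9]1[N:3]=[N:4]2` is a bicycle with C7 and C9 as its bridgeheads. C7 carries a methyl group, and C9 carries a hydrogen. Two azo bridges join these carbons: one runs from C7 through N1 and N6 to C9, the other from C7 through N4 and N3 to C9. The third bridge is made of carbon atoms. A methylene group stands on C7, and a quaternary carbon stands on C9; that quaternary carbon bears a methyl group and a cyclopropyl group.

Two bonds break in this step, C7-N4 and N3-C9. The atoms N3 and N4 leave as dinitrogen, `[N:3]#[N:4]`, and N4-N3 rises to a triple bond. What stays behind is the ring of `C[C:7]1=[N:1][N:6]=[CH:9][C@](C)(C2CC2)C1`. In that ring, C7-N1 and C9-N6 rise to double bonds, and N6-N1 drops to a single bond. The drawn structures fix which bonds change, and they leave the timing and the height of the barrier open.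

The forecaster reasoned that the two breaking bonds would differ. A bond to the more substituted carbon should be weaker. Radical or cationic character developing at C7 should be better stabilised by the alkyl group. The forecaster concluded that C7-N4 would stretch ahead of N3-C9 along the path. The reaction should be strongly downhill, with the nitrogen triple bond and the conjugation of the remaining ring as its driving force. The forecaster inferred that the transition state would lie early and would resemble the reactant. The forecaster argued that incipient conjugation would assist the fragmentation and would keep the barrier down. The path was expected to run through one transition state, with no intermediate.

To follow the reaction along its path, what follows is electronic energy at B3LYP-D3(BJ)/def2-SVP in the gas phase wherever nothing else is named, with each barrier counted from the minimum at the reactant end of the path. By bond order is meant the Wiberg bond order in the IAO basis. The places to watch on the way up are C7 and C9, where the departing nitrogens are attached. In the calculation, at 24% of the stretch of the path in which the bonds change the electronic energy at B3LYP-D3(BJ)/def2-SVP in the gas phase is 8.7 kcal/mol above the minimum at the reactant end of the path, with C7-N4 at 1.79 Å (bond order 0.60), N3-C9 at 1.75 Å (0.65).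

Where does the transition state lie? The transition state comes at 29% of the stretch of the path in which the bonds change. On the position of this saddle point, the blind forecast that the transition state would be early does not hold: judged by how far the bond changes have come, the transition state is central. Its height comes out as a barrier of 9.0 kcal/mol in electronic energy above the minimum at the reactant end of the path at B3LYP-D3(BJ)/def2-SVP in the gas phase. Beside it stands a barrier of 11.6 kcal/mol in electronic energy above the minimum at the reactant end of the path at ωB97M-V/def2-TZVP//B3LYP-D3(BJ)/def2-SVP in the gas phase. The blind forecast of 31.0 kcal/mol for the barrier in electronic energy above the minimum at the reactant end of the path at B3LYP-D3(BJ)/def2-SVP in the gas phase was 22.0 kcal/mol too high.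

Do C7-N4 and N3-C9 change one after the other? C7-N4 reaches half of its change at 33% of the stretch of the path in which the bonds change, and N3-C9 reaches half of its change at 35% of that stretch. At the transition state, C7-N4 and N3-C9 are about equally far along. Regarding the sequence of the two bonds, the blind forecast that C7-N4 would change before N3-C9 along the path does not hold: along the path C7-N4 and N3-C9 change together.

What remains to look at is the same pair of bonds at the far end of the path. Close to the product end, at 99% of the stretch of the path in which the bonds change the electronic energy at B3LYP-D3(BJ)/def2-SVP in the gas phase is 19.3 kcal/mol below the minimum at the reactant end of the path, with C7-N4 at 2.49 Å (bond order 0.05), N3-C9 at 2.45 Å (0.06). As for the shape of the whole path, the blind forecast that the path would run in one stage holds: the path has a single stage.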